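`C1CCC([C:10]([CH:9]=[C:8]=[O:6])=[O:1])C1.C[C:5](C(F)(F)F)=[O:3]`

Notes to self on this step. Read the groups off the drawing. C10 carries a cyclopentyl ring and is double-bonded to O1. C9, with one hydrogen, joins C10 to the ketene carbon C8, and C8 is double-bonded to O6. In the other molecule, C5 carries a methyl group and a trifluoromethyl group and is double-bonded to O3. The reaction as drawn: `C1CCC([C:10]([CH:9]=[C:8]=[O:6])=[O:1])C1.C[C:5](C(F)(F)F)=[O:3]>>C[C@:5]1(C(F)(F)F)[O:1][C:10](C2CCCC2)=[CH:9][C:8](=[O:6])[O:3]1`. The step drawn here, read from left to right, is a [4+2] cycloaddition of an alpha-oxoketene with a carbonyl compound to a 1,3-dioxin-4-one.

Two bonds form, O1-C5 and C8-O3. C5-O3 drops to a single bond, O1-C10 drops to a single bond, C9-C8 drops to a single bond, and C10-C9 rises to a double bond.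

From these structures one would expect C8 to be strongly electrophilic. The forecaster expected C8-O3 to change before O1-C5, since O3 should go for C8 at once. The forecaster reasoned that O1-C5 would then close easily, since the trifluoromethyl group should pull electron density away from C5. The forecaster expected one stage through one transition state. The forecaster judged that this transition state would be central. The forecaster reasoned that the ketone should be an especially good partner, and it guessed its barrier from there.

Now the calculation. Unless something else is named, an energy here is an electronic energy at B3LYP-D3(BJ)/def2-SVP in the gas phase, and a barrier is counted from the complex of the two partners. The bond orders are of Wiberg's kind, in the IAO basis.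

O1-C5 and C8-O3 are the bonds to watch along the path. In the calculation, 1% into the stretch of the path in which the bonds change, the electronic energy at B3LYP-D3(BJ)/def2-SVP in the gas phase stands at 2.8 kcal/mol above the complex of the two partners; O1-C5 is 2.35 Å long (bond order 0.07), C8-O3 is 2.54 Å long (0.04).

Where does the transition state lie? The transition state lies at 47% of the stretch of the path in which the bonds change. The blind forecast that the transition state would be central does not hold: judged by how far the bond changes have come, the transition state is early.

How high is that saddle point? The computed climb comes out as a barrier of 5.5 kcal/mol in electronic energy above the complex of the two partners at B3LYP-D3(BJ)/def2-SVP in the gas phase. Beside it stands a barrier of 8.8 kcal/mol in electronic energy above the complex of the two partners at ωB97M-V/def2-TZVP//B3LYP-D3(BJ)/def2-SVP in the gas phase. The blind forecast of 13.0 kcal/mol for the barrier in electronic energy above the complex of the two partners at B3LYP-D3(BJ)/def2-SVP in the gas phase came out 7.5 kcal/mol too high.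

Do the bonds change together or one after the other? The blind forecast that C8-O3 would change before O1-C5 along the path does not hold: along the path O1-C5 and C8-O3 change together. O1-C5 and C8-O3 are about equally far along at the transition state. Counted bond by bond, O1-C5 is half changed at 66% of the stretch of the path in which the bonds change, and C8-O3 is half changed at 68% of that stretch.

How many stages does the path have? The blind forecast that the path would run in one stage holds: the path runs in one stage.

Back to O1-C5 and C8-O3 once more. Next on the path comes this point: 76% into the stretch of the path in which the bonds change, the electronic energy at B3LYP-D3(BJ)/def2-SVP in the gas phase stands at 2.6 kcal/mol below the complex of the two partners; O1-C5 is 1.71 Å long (bond order 0.63), C8-O3 is 1.69 Å long (0.60). At 76% of that stretch the path is not yet at its end: the energy there lies 21.4 kcal/mol above the minimum at the product end of the path. The calculation gives a reaction energy in electronic energy between the minima at the two ends of the path at B3LYP-D3(BJ)/def2-SVP in the gas phase that comes to -24.0 kcal/mol.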